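Let us begin with what the two paths share, and you will see that it is nearly everything. The starting molecules are the same in both: `CC(C)(C)[CH:5]=[N+:7]=[N-:1]`, a diazo compound with a tert-butyl group on C5, and `FC(F)(F)[C:8]#[CH:6]`, an alkyne that carries a trifluoromethyl group on C8 and a hydrogen on C6. The three atoms C5, N7 and N1 of one molecule meet the two alkyne carbons of the other, and in each path the reacting atoms form a ring of five atoms at the transition state. Each path makes one carbon-carbon bond and one carbon-nitrogen bond. Each path ends in a five-membered ring that holds a nitrogen-nitrogen double bond and a carbon-carbon double bond.

Where is the fork, then? It lies in how the alkyne is turned. On the substituted carbon at carbon path, C5-C8 forms and N1-C6 forms, and the product is `CC(C)(C)[C@@H:5]1[N:7]=[N:1][CH:6]=[C:8]1C(F)(F)F`, with the trifluoromethyl group on the ring carbon next to the one that bears the tert-butyl group. On the substituted carbon at nitrogen path, C5-C6 forms and N1-C8 forms, and the product is `CC(C)(C)[C@H]1C=C(C(F)(F)F)N=N1`, with the trifluoromethyl group on the ring carbon next to nitrogen.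

That leaves you with a handful of questions. How long are the two new bonds at each saddle point? How is the charge spread over the alkyne carbons? How high is each barrier, and what separates them?

Take the geometry to start with. The optimised saddle point has 2.33 Å for C5-C8 and 2.29 Å for N1-C6 at the transition state of the substituted carbon at carbon path. Turn the alkyne round, and the calculation finds 2.28 Å for C5-C6 and 2.37 Å for N1-C8 at the transition state of the substituted carbon at nitrogen path.

How far has the bonding come? A word on the measures: the charges are IAO charges and the bond orders are of Wiberg's kind, in the IAO basis, at B3LYP-D3(BJ)/def2-SVP. By these measures, at the transition state of the substituted carbon at carbon path, C5-C8 and N1-C6 are about equally far along. As for the place of the saddle point along the way, the transition state is early in both paths.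

Now the charges on the alkyne carbons. You find C8 with a charge of -0.15 e at the transition state of the substituted carbon at carbon path and C6 with a charge of -0.18 e. With the other orientation there is C6 with a charge of -0.19 e at the transition state of the substituted carbon at nitrogen path and C8 with a charge of -0.14 e. And the two ends of the diazo unit? There, the two paths are about the same in the charge on C5 and the charge on N1, all at the transition state.

With the structures in hand, you can ask about energies, and a convention is needed for that: unless something else is named, an energy here is an electronic energy at ωB97M-V/def2-TZVP on geometries from B3LYP-D3(BJ)/def2-SVP in the gas phase, and a barrier is counted from the separated molecules. How high is each barrier from this common zero? In the calculation, the barrier in electronic energy above the separated molecules at ωB97M-V/def2-TZVP//B3LYP-D3(BJ)/def2-SVP in the gas phase on the substituted carbon at carbon path, 8.2 kcal/mol, and that on the substituted carbon at nitrogen path, 8.2 kcal/mol, are about the same. For the gap itself, the barrier in electronic energy above the separated molecules at ωB97M-V/def2-TZVP//B3LYP-D3(BJ)/def2-SVP in the gas phase of the substituted carbon at nitrogen path and that of the substituted carbon at carbon path lie 0.0 kcal/mol apart, which counts as about the same.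

What about the products, which differ only in where the trifluoromethyl group sits on the ring? Computed for both sides, the reaction energy in electronic energy between the separate, relaxed molecules of the two sides at ωB97M-V/def2-TZVP//B3LYP-D3(BJ)/def2-SVP in the gas phase on the substituted carbon at carbon path, -63.7 kcal/mol, and that on the substituted carbon at nitrogen path, -64.2 kcal/mol, are about the same.

One further look is worth your time, at the level of the geometries themselves. There, the barrier in electronic energy above the separated molecules at B3LYP-D3(BJ)/def2-SVP in the gas phase on the substituted carbon at nitrogen path, 5.2 kcal/mol, is higher than that on the substituted carbon at carbon path, 3.6 kcal/mol.

And the verdict on the fork? On the electronic energies, the substituted carbon at carbon path and the substituted carbon at nitrogen path lie too close to name a winner.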